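`O=[C:8]=[CH:5]Br.Clc1ccccc1[CH:4]=[O:9]`

The bonds to be made are C5-C4 and C8-O9, and the reaction that makes them is `O=[C:8]=[CH:5]Br.Clc1ccccc1[CH:4]=[O:9]>>O=[C:8]1[C@H:5](Br)[C@H:4](c2ccccc2Cl)[O:9]1`.

The step drawn here, read from left to right, is a [2+2] cycloaddition of a ketene with a carbonyl compound to a beta-lactone.

What is each molecule on the left? The first, `O=[C:8]=[CH:5]Br`, is bromoketene: C8 carries a terminal oxygen by a double bond and is doubly bonded to C5, and C5 bears one hydrogen and the bromine. The second, `[O:9]=[CH:4]c1ccccc1Cl`, is ortho-chlorobenzaldehyde: C4 is the aldehyde carbon, doubly bonded to O9, and it bears one hydrogen and the benzene ring. The chlorine stands on the ring carbon next to the one that bears C4.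

What stands on the right? The product `O=[C:8]1[O:9][C@@H:4](c2ccccc2Cl)[C@H:5]1Br` holds a four-membered ring made of C8, C5, C4 and O9.

Which bonds are new, and which are gone? C5-C4 forms between the bromine-bearing carbon of the ketene and the aldehyde carbon. C8-O9 forms between the central ketene carbon and the aldehyde oxygen. C5-C8 drops to a single bond, and C4-O9 drops to a single bond. No pair of bonded atoms comes apart.

How are the new ring carbons drawn? C5 and C4 are both drawn as stereocentres, each with a defined configuration.

The geometries come from B3LYP-D3(BJ)/def2-SVP and stay the same at both levels; electronic energies in the gas phase are used throughout; a reaction energy is the difference between the separate, relaxed molecules of the two sides.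

The reaction energy of this step is -34.1 kcal/mol at B3LYP-D3(BJ)/def2-SVP, -28.9 kcal/mol at B3LYP-D3(BJ)/def2-TZVP; the shift is +5.2 kcal/mol.

Over 383 counted steps of this class, the median shift is +6.3 kcal/mol and eight of ten fall between +5.4 kcal/mol and +7.4 kcal/mol; this step, one of those counted, lies under that span.

For a further step in this class, add 6.3 kcal/mol to the value at B3LYP-D3(BJ)/def2-SVP, and the result estimates that step's reaction energy at B3LYP-D3(BJ)/def2-TZVP, usually to within 1.1 kcal/mol, that span's farthest reach from its median; such a margin covers the move from one level to the other and says nothing of the error left at the second.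

Worked on this step, -34.1 kcal/mol plus 6.3 kcal/mol makes -27.8 kcal/mol, where B3LYP-D3(BJ)/def2-TZVP gives -28.9 kcal/mol, a gap of 1.1 kcal/mol, inside the margin; a step beyond the span's end nearer the median can still lie inside the margin, which is the span's longer side.

How often such an estimate holds was counted on some computed cases of the class; for further cases it may hold less often.

B3LYP-D3(BJ)/def2-TZVP puts this step's reaction energy too high: on the same geometries ωB97M-V/def2-TZVP gives -35.9 kcal/mol.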